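What has to be made and what has to go in `[Cl:2][C:3][Cl:9].O=C1CCC[CH:1]=[C:6]1Cl>>O=C1CCC[C@@H:1]2[C@@:3]([Cl:2])([Cl:9])[C@:6]12Cl`?

The bonds to make are C3-C1 and C3-C6, and no bond is drawn as broken, while C1-C6 drops to a single bond. The step drawn here, read from left to right, is an addition of a singlet carbene to an alkene (cyclopropanation). One partner is a lone carbon, C3, carrying the two chlorine atoms Cl2 and Cl9; it has two bonds as drawn, and in the product it has four. The other partner is a cyclic ketone with a six-membered ring, one carbon-carbon double bond in that ring and a chlorine on that double bond. The double bond is C1-C6: C1 carries a hydrogen and C6 carries the chlorine. C6 also stands directly next to the carbonyl carbon, whereas C1 is joined to a methylene group of the ring. The product is a single molecule with two rings sharing an edge: a six-membered ring bearing the ketone, and a new three-membered ring. The three-membered ring consists of C1, C3 and C6, and the shared edge is C1-C6. C1 and C6 are drawn as stereocentres in the product.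

Throughout this class two molecules become one; both reaction energies are taken between the separate, relaxed molecules of the two sides, the reactant side's energy being taken off the product side's; everything here is at B3LYP-D3(BJ)/def2-SVP in the gas phase, the geometries and harmonic frequencies too; free energies are for ideal gases at 298.15 K, each species at 1 atm. This step's reaction energy is -61.5 kcal/mol in electronic energy and -44.6 kcal/mol in free energy: a correction of +16.9 kcal/mol. The entropy term alone comes to +14.1 kcal/mol: the product is one molecule where two moved and turned freely, and that motion is now vibration; zero-point energy and thermal enthalpy make up the other +2.8 kcal/mol of the correction. Whatever the class, over 22,021 computed steps in which two molecules become one, the largest with 28 non-hydrogen atoms, around a median of +18.1 kcal/mol, four in five of the corrections lie from +16.1 kcal/mol to +19.7 kcal/mol; where no class is known, add 18.1 kcal/mol to the electronic reaction energy and keep a margin of 2.0 kcal/mol. The margin is too narrow for some kinds of joining, though, whose correction is only about 15 kcal/mol. In this class by itself 134 steps are counted: a median correction of +16.7 kcal/mol, with four in five from +16.1 kcal/mol to +17.2 kcal/mol; this step lies inside that range. To estimate the reaction energy in free energy of a further step of this class, add 16.7 kcal/mol to its electronic reaction energy and allow 0.6 kcal/mol, as far as that range reaches from the median; neither margin says how accurate a reaction energy is at this level: each measures the spread of the correction. On this step, by the count of molecules alone, -61.5 kcal/mol plus 18.1 kcal/mol gives -43.4 kcal/mol, 1.2 kcal/mol from the computed -44.6 kcal/mol: inside the count's margin of 2.0 kcal/mol. The class's rule on this step: -61.5 kcal/mol plus 16.7 kcal/mol gives -44.8 kcal/mol, 0.2 kcal/mol from the computed -44.6 kcal/mol, inside the class's margin of 0.6 kcal/mol; here the class's rule comes nearer.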